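`CC[N:2]=[N+:9]=[N-:6].COCC[C:8]#[CH:4]>>CC[n:2]1[n:9][n:6][cH:4][c:8]1CCOC`

`CC[N:2]=[N+:9]=[N-:6].FC(F)(F)C[C:8]#[CH:4]>>CC[n:2]1[n:9][n:6][cH:4][c:8]1CC(F)(F)F`

As drawn, from left to right, either reaction is a 1,3-dipolar cycloaddition of an azide to an alkyne.

Single change between the two structures: the methoxymethyl member carries a methoxymethyl group on the alkyne's side chain, and the trifluoromethyl member carries a trifluoromethyl group in that spot. The rest of the two drawings is identical. The azide is ethyl azide in both: an ethyl group on N2, then the central N9, then the terminal N6. The other partner is a terminal alkyne, with C4 as the end carbon bearing hydrogen and C8 as the inner carbon bearing the side chain. Two bonds form, N2-C8 and N6-C4, and no bond is drawn as breaking. C8-C4, a triple bond in the alkyne, ends up as a bond of the new ring. The changed group is bonded to a methylene carbon, and that methylene is bonded to C8. So the group stands one carbon removed from C8, on no atom that gains a bond. Each product is a triazole, a five-membered ring of N2, N9, N6, C4 and C8: three nitrogens and two carbons. The ethyl group stays on N2, C4 keeps its hydrogen, and C8, next to N2 in the ring, keeps the side chain.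

One set of geometries, from B3LYP-D3(BJ)/def2-SVP, serves both levels; the kind of energy and the medium stay the same throughout: electronic energy, in the gas phase; the two barriers have the same kind of zero: the separated molecules; a gap is called only where it is larger than 1.0 kcal/mol.

At B3LYP-D3(BJ)/def2-SVP one finds a barrier of 14.4 kcal/mol for the methoxymethyl member and of 13.3 kcal/mol for the trifluoromethyl member; between the two lies a gap of 1.1 kcal/mol, the trifluoromethyl member being the lower.

At B3LYP-D3(BJ)/def2-TZVP the calculation gives 18.6 kcal/mol for the methoxymethyl member and 17.2 kcal/mol for the trifluoromethyl member: the two lie 1.4 kcal/mol apart, and the trifluoromethyl member has the lower barrier.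

The methoxymethyl member's barrier moves by +4.2 kcal/mol from B3LYP-D3(BJ)/def2-SVP to B3LYP-D3(BJ)/def2-TZVP, the trifluoromethyl member's by +3.9 kcal/mol; taken as the trifluoromethyl member's barrier less the methoxymethyl member's, the gap is -1.1 kcal/mol at B3LYP-D3(BJ)/def2-SVP and -1.4 kcal/mol at B3LYP-D3(BJ)/def2-TZVP, a move of 0.3 kcal/mol.

Across 697 counted pairs of 504 reactions in this class, a barrier's move has a median size of 3.9 kcal/mol, a gap's move one of 0.3 kcal/mol, and eight of ten gaps move by no more than 0.7 kcal/mol; of the 370 pairs whose gap is called at B3LYP-D3(BJ)/def2-SVP, the order at B3LYP-D3(BJ)/def2-TZVP is the same in 296, the reverse in 1 and too close to call in 73; the class's count takes in this pair too.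

Turning to a further pair of the class, take the gap at B3LYP-D3(BJ)/def2-SVP as the estimate of the gap at B3LYP-D3(BJ)/def2-TZVP, usually to within 0.7 kcal/mol; a barrier by itself moves by 3.9 kcal/mol in the median, at least twice as far as a gap (0.3 kcal/mol); what is counted is what the change of level does to a pair's gap, not the error of either level.

Here the gap moves by 0.3 kcal/mol, which is within the allowance of 0.7 kcal/mol; the order of the two holds, with the trifluoromethyl member the lower at B3LYP-D3(BJ)/def2-SVP as at B3LYP-D3(BJ)/def2-TZVP.

How often such an estimate holds was counted on some computed cases of the class; for further cases it may hold less often.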